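`CN(C)C(=O)[C:5]1=[C:7](C(F)(F)F)[CH2:6][N:4]=[N:1][CH2:8]1`

Two groups sit on the ring, on neighbouring carbons: the dimethylamide group on C5 and the trifluoromethyl group on C7. These two carbons share the ring's carbon-carbon double bond and carry no hydrogen. Each has a methylene carbon as its other ring neighbour, C8 beside C5 and C6 beside C7, and these methylene carbons are the ones bonded to nitrogen: C8 to N1 and C6 to N4. N1 and N4 are joined by a double bond. That makes a ring of six atoms, four carbons and two nitrogens, and its two halves differ only in the group that each carries.

What is drawn for this ring? The reaction runs `CN(C)C(=O)[C:5]1=[C:7](C(F)(F)F)[CH2:6][N:4]=[N:1][CH2:8]1>>CN(C)C(=O)[C:5]([C:7](C(F)(F)F)=[CH2:6])=[CH2:8].[N:4]#[N:1]`. The step drawn here, read from left to right, is a retro-Diels-Alder loss of dinitrogen from a 3,6-dihydropyridazine to a diene.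

What leaves, and what stays? C6-N4 and C8-N1 break, and no new bond between two separate atoms appears anywhere in the drawing. C6-C7 rises to a double bond, C5-C8 rises to a double bond, C7-C5 drops to a single bond, and N1-N4 rises to a triple bond. The carbon skeleton stays whole: C6, C7, C5 and C8 form an open chain of four carbons, with C6 and C8 as its methylene ends and the two groups still on C7 and C5.

How high should the transition state stand, and how far along? The forecaster reasoned that the stability of dinitrogen and the gain of a conjugated diene would make the step strongly exothermic. With the product side so far down, the transition state should be early. The forecaster judged the barrier from pericyclic nitrogen losses in rings of this kind and committed to one figure for it.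

Which carbon-nitrogen bond should go first? The forecaster argued that loosening C8-N1 would place developing character next to the amide. It reasoned that the amide carbonyl would delocalize that character (a mistake, since the character spreads over the allyl ends C8 and C7, and the amide sits on the middle carbon, C5), whereas the trifluoromethyl group next to C6 would stabilize it only inductively. It concluded that C8-N1 would run ahead of C6-N4. A single transition state and no intermediate were also expected, so the path should run in one stage.

With these expectations in place, the path itself can be followed. The level is B3LYP-D3(BJ)/def2-SVP in the gas phase and the energies are given in electronic energy, unless something else is named; a barrier is counted from the minimum at the reactant end of the path. Bond orders are Wiberg bond orders in the IAO basis.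

Where do the atoms stand on the reactant side? The two carbon-nitrogen bonds are the place to look in the ring: 1% into the stretch of the path in which the bonds change, the electronic energy at B3LYP-D3(BJ)/def2-SVP in the gas phase stands at 3.3 kcal/mol above the minimum at the reactant end of the path; C6-N4 is 1.55 Å long (bond order 0.91), C8-N1 is 1.55 Å long (0.91).

How high is the pass? The climb to the transition state comes out as a barrier in electronic energy above the minimum at the reactant end of the path at B3LYP-D3(BJ)/def2-SVP in the gas phase that comes to 11.3 kcal/mol. Beside it stands a barrier in electronic energy above the minimum at the reactant end of the path at ωB97M-V/def2-TZVP//B3LYP-D3(BJ)/def2-SVP in the gas phase that comes to 14.0 kcal/mol. The blind forecast of 27.0 kcal/mol for the barrier in electronic energy above the minimum at the reactant end of the path at B3LYP-D3(BJ)/def2-SVP in the gas phase lies 15.7 kcal/mol over the calculated value.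

Where on the path does the pass stand? The transition state comes at 29% of the stretch of the path in which the bonds change. On position, the blind forecast that the transition state would be early does not hold: judged by how far the bond changes have come, the transition state is central.

Do the two bonds go one after the other? At the transition state, C8-N1 and C6-N4 are about equally far along. C6-N4 is half changed at 36% of the stretch of the path in which the bonds change; C8-N1 is half changed at 35% of that stretch. The blind forecast that C8-N1 would change before C6-N4 along the path does not hold: along the path C8-N1 and C6-N4 change together.

Is there a resting place anywhere between the two cleavages? As for the shape of the path, the forecast that the path would run in one stage holds: along the path the bonds change in one stage.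

What is there to see beyond the transition state? The same two carbon-nitrogen bonds are the ones to read: 96% into the stretch of the path in which the bonds change, the electronic energy at B3LYP-D3(BJ)/def2-SVP in the gas phase stands at 17.8 kcal/mol below the minimum at the reactant end of the path; C6-N4 is 2.50 Å long (bond order 0.06), C8-N1 is 2.51 Å long (0.06). At 96% of that stretch the path is not yet at its end: the energy there lies 12.1 kcal/mol above the minimum at the product end of the path. The step carries a -29.9 kcal/mol reaction energy in electronic energy between the minima at the two ends of the path at B3LYP-D3(BJ)/def2-SVP in the gas phase.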